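Groups first, straight off the drawing: the azimine `COC(=O)[N-:6]/[N+:2](C)=[N:8]/C` has a methoxycarbonyl group on N6, a methyl group on N2 and a methyl group on N8, and the alkene `C1[CH:4]=[CH:7]1` has one hydrogen each on C4 and C7, with a ring methylene joining those two carbons. The whole step as drawn: `COC(=O)[N-:6]/[N+:2](C)=[N:8]/C.C1[CH:4]=[CH:7]1>>COC(=O)[N:6]1[N:2](C)[N:8](C)[C@H:4]2C[C@@H:7]12`. The step drawn here, read from left to right, is a 1,3-dipolar cycloaddition of an azimine to an alkene.

Now the atoms. The azimine is a chain of three nitrogens, N6, N2 and N8, with N2 in the middle. N6 carries the formal minus charge and is bonded to the carbonyl carbon of the methoxycarbonyl group. N2 carries the formal plus charge and is double-bonded to N8. The alkene is cyclopropene: C4 and C7 share the double bond, and the methylene closes a three-membered ring with them. Neither alkene carbon bears a substituent, only its hydrogen and the ring.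

The ends of the nitrogen chain meet the two alkene carbons. Two bonds form, N8-C4 and N6-C7. N8-N2 drops to a single bond, and C4-C7 drops to a single bond. N2-N6 is drawn single on both sides of the arrow. At the saddle point the reacting atoms form a ring of five atoms, and the arrangement is exo.

New in the product `COC(=O)[N:6]1[C@@H:7]2C[C@@H:4]2[N:8](C)[N:2]1C` is a five-membered ring of three nitrogens and two carbons, fused to the three-membered ring of the old alkene. The formal charges are gone: N6 now bears the methoxycarbonyl group and C7, N8 its methyl group and C4, and N2 stays with its methyl group between two nitrogens.

The geometries come from B3LYP-D3(BJ)/def2-SVP; the barriers, electronic energies in the gas phase, count from the complex of the two partners. From the separated molecules this step's barrier at B3LYP-D3(BJ)/def2-SVP reads -1.7 kcal/mol: the minus sign means that the saddle point lies below them; they first bind to a complex 7.3 kcal/mol below them, and from that complex the barriers here are counted. One caution: in a basis of this size each partner borrows the other's basis functions once the two are close, which lowers the complex and the transition state by a few kcal/mol against the separated molecules (basis-set superposition). At B3LYP-D3(BJ)/def2-SVP this step's barrier is 5.6 kcal/mol, at ωB97M-V/def2-TZVP 8.6 kcal/mol: a move by +3.0 kcal/mol. The 186 steps of its class computed alike show +4.7 kcal/mol in the median for that change, eight of ten between +2.8 kcal/mol and +6.3 kcal/mol: this step lies inside that span. Add the class's median to a barrier at B3LYP-D3(BJ)/def2-SVP: in eight of ten or more of these steps the sum lay within 1.9 kcal/mol of the barrier at ωB97M-V/def2-TZVP; on a next step of the class allow for as much. For this step too the sum came within the allowance: 10.3 kcal/mol, 1.7 kcal/mol from its barrier at ωB97M-V/def2-TZVP; with nothing added the two barriers lie 3.0 kcal/mol apart; this step is one of the 186 steps counted.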